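In `OCC#C[C@@H]1[NH:6][CH2:1]1>>OCC#C[C@@H]1[NH2+:6][CH-:1]1`, N6-H1 forms and C1-H1 breaks. What changes in this step is this: a hydrogen-nitrogen bond forms and a carbon-hydrogen bond breaks; the class of this step holds steps that start from one molecule, taken from two public data sets and computed anew, that share one pattern of such changes with it. In the steps of one class the same bonds change and the same ones share an atom; the members have at most 9 non-hydrogen atoms. The reactant is an aziridine, a three-membered ring of one nitrogen and two carbons, and it is neutral as drawn. Its nitrogen, N6, carries one hydrogen and is bonded to both ring carbons. C1 is the methylene carbon of the ring, with two hydrogens, and H1 is one of them. Neither N6 nor C1 bears any substituent other than hydrogen. The third ring atom, a stereocentre with one hydrogen, is bonded to both N6 and C1 and carries the side chain of the molecule. That chain is a carbon-carbon triple bond attached directly to the ring, capped at its other end by a hydroxymethyl group, which gives the reactant a primary alcohol. C1 and N6 are directly bonded, so H1 passes between two neighbouring atoms of the ring. New in the product is a second hydrogen on N6, which now bears a formal positive charge, while C1 is left with one hydrogen and a formal negative charge. Barriers from the minimum at the reactant end of the path, in electronic energy, in the gas phase, on geometries optimised at B3LYP-D3(BJ)/def2-SVP. Between B3LYP-D3(BJ)/def2-SVP and ωB97M-V/def2-TZVP this step's barrier moves by -2.1 kcal/mol: from 78.5 kcal/mol to 76.4 kcal/mol. Among the 223 steps of its class computed alike the median move is -0.8 kcal/mol; between -2.2 kcal/mol and +1.9 kcal/mol lie eight of ten: this step lies inside that span. The class moves by -0.8 kcal/mol in the median, by less than its allowance; on a single step the median may help or not; for a next step of this class computed alike, add the class's median to its barrier at B3LYP-D3(BJ)/def2-SVP and allow 2.7 kcal/mol either way for the barrier at ωB97M-V/def2-TZVP: eight of ten or more of the counted steps lay inside. Two distances for this step: 2.1 kcal/mol between its barriers at B3LYP-D3(BJ)/def2-SVP and at ωB97M-V/def2-TZVP as they stand, 1.3 kcal/mol once the median is added (77.7 kcal/mol): the latter is within the allowance. This step is itself among the 223 steps counted.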